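The problem as it is set: the aldehyde `O=CC[C@H]1CN1` gives up its formyl carbon together with a ring hydrogen, as written in `O=[CH:3][CH2:7][C@H:4]1CN1>>C1N[C:4]1=[CH2:7].O=[CH2:3]`. How high is the barrier of this step, and what is its reaction energy? The convention for the answer: unless something else is named, an energy here is an enthalpy at B97-D3/def2-mSVP in the gas phase, and a barrier is counted from the reactant as the data set optimised it. The energies at B97-D3/def2-mSVP are those of the data set of Grambow, Pattanaik and Green; the set checked that the motion of the imaginary mode fits the bonds that change and reports no path followed down from the saddle point; bond orders, charges and any energy named at B3LYP-D3(BJ)/def2-SVP are ours, on the data set's geometries.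

Which bonds change? The drawn structures settle this. H4 sits on the ring carbon C4 in the reactant and on the carbonyl carbon C3 in the product, so C4-H4 breaks and C3-H4 forms. The side chain is cut between the carbonyl carbon and the methylene carbon, so C3-C7 breaks. C7-C4 rises to a double bond, which stands outside the three-membered ring in `C=C1CN1`. The other product is `C=O`.

What kind of transition state goes with these changes? The reacting atoms are H4, C3, C7 and C4, and they close a ring of four atoms.

What would one expect of such a ring? The forecaster reasoned that a hydrogen shift over four centres coupled to the cleavage of a carbon-carbon bond suits concerted orbital interaction poorly. It reasoned that neither the ring nitrogen nor the carbonyl oxygen could stabilise the transition state (probably a mistake, as the nitrogen can donate its lone pair towards C4 and the oxygen can take up negative charge). The barrier was therefore expected to be of the kind found for thermally forbidden hydrogen shifts. For the geometry, the forecaster pictured the carbon-carbon bond as largely gone. The forecaster thought that the hydrogen would arrive at the carbonyl carbon only after that, and it guessed that the hydrogen would still sit somewhat closer to the carbon it leaves.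

Where does the hydrogen sit at the saddle point? The calculation gives C3-H4 measuring 1.25 Å at the transition state and C4-H4 measuring 1.77 Å. The guess that the hydrogen would still sit closer to the carbon it leaves did not hold. For reference, the calculation has C4-H4 measuring 1.09 Å in the reactant as the data set optimised it, and C3-H4 measuring 1.11 Å in the products as the data set optimised them together. On the new bond to hydrogen: the blind forecast of 1.50 Å for C3-H4 at the transition state came out 0.25 Å too long.

How long is the carbon-carbon bond that is to be cut? The calculation gives C3-C7 measuring 1.51 Å in the reactant as the data set optimised it and C3-C7 measuring 1.71 Å at the transition state. On this distance: the forecast of 2.10 Å for C3-C7 came out 0.39 Å too long.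

How far has each bond come? A word on the measure: by bond order is meant the Wiberg bond order in the IAO basis, by charge the IAO charge, at B3LYP-D3(BJ)/def2-SVP on the data set's geometries. In the calculation, C4-H4 has made 80% of its change in bond order at the transition state, and C3-H4 has made 71% of its change in bond order. For the carbon-carbon bond, C3-C7 has made 29% of its change in bond order. Set side by side, C3-H4 is further along than C3-C7 at the transition state, and C4-H4 is further along than C3-C7 at the transition state. The guess that the hydrogen would arrive only after the carbon-carbon bond was largely gone did not hold. For the fourth bond of the ring the calculation gives a bond order of 1.14 for C7-C4 at the transition state. Over the whole ring, the three forming and breaking bonds have made 60% of their change in bond order on average, and the saddle point is central.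

What does H4 carry? The calculation gives a charge of 0.13 e on H4 in the reactant as the data set optimised it and a charge of 0.01 e on H4 at the transition state. The carbon that gives it up has a charge of -0.02 e on C4 in the reactant as the data set optimised it and a charge of 0.20 e on C4 at the transition state.

How high is the barrier? The calculation gives a 70.5 kcal/mol barrier in enthalpy at B97-D3/def2-mSVP in the gas phase (above the reactant as the data set optimised it). On this height: the blind forecast of 78.0 kcal/mol for the barrier in enthalpy at B97-D3/def2-mSVP in the gas phase (above the reactant as the data set optimised it) came out 7.5 kcal/mol too high.

Where does the product side lie? The calculation gives a reaction energy of 26.5 kcal/mol in enthalpy at B97-D3/def2-mSVP in the gas phase (between the two sides as the data set optimised them). For the back reaction it gives a reverse barrier of 44.0 kcal/mol in enthalpy at B97-D3/def2-mSVP in the gas phase (above the products as the data set optimised them together, as one complex).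

Answer: a barrier of 70.5 kcal/mol in enthalpy at B97-D3/def2-mSVP in the gas phase (above the reactant as the data set optimised it); a reaction energy of 26.5 kcal/mol in enthalpy at B97-D3/def2-mSVP in the gas phase (between the two sides as the data set optimised them).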